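Faced with `c1(ccccc1)COCc1cc(c(c(O)c1[CH:5]=[O:6])O)CC.C1CCC[CH:11]=[C:7]1[N:1]1CCC[C@H]1[C:10]([OH:8])=O>>C1C/[N+:1]([C@@H](C1)[C:10](=O)[O-:8])=[C:7]1\CCCC[C@@H:11]1[C@@H:5](c1c(COCc2ccccc2)cc(CC)c(c1O)O)[OH:6]`, the forecaster thought that C11 would attack C5 and that the acid would deliver H8 from O8 to O6. The drawing shows an addition of a proline enamine to an aldehyde.

The drawing can be read before anything is assumed. C5 is the aldehyde carbon and O6 its oxygen. C11 is the ring CH of the enamine, double-bonded to C7, and C7 bears N1. O8 carries H8 in the carboxylic acid. Between the two sides, C5-C11 and O6-H8 form and H8-O8 breaks. The product bears a positive charge on N1 and a negative charge on O8. None of this gives an energy or a distance. Three things have to be known: how high the barrier stands, how far C5 is from C11 in the transition state, and how far H8 is from O8 there.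

The forecaster reasoned that a bare alkoxide and iminium pair would cost too much, so the two events would have to be coupled. It judged that the hydroxyl groups on the ring would donate electrons and make C5 a weak electrophile. That should push the barrier above that of a simple aliphatic aldehyde. The forecaster argued that the acid would be poised for the transfer and that the ortho hydroxyl group would help O6 accept charge. Those two features should keep the barrier in check. The forecaster expected C5-C11 at a length typical of acid-assisted enamine additions to carbonyls. It reasoned that O6 would turn strongly basic as that bond formed, so H8 should be drawn towards O6. The forecaster expected H8-O8 to be clearly stretched beyond its normal length at the saddle point.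

Each of these claims needs a number, and the energy comes next. The zero is the complex of both partners, with gas-phase electronic energy, except where stated. The neural network potential OrbMol v2 provided both geometries and energies.

How high does the barrier lie? The step needs a barrier of 13.8 kcal/mol. The blind forecast of 14.0 kcal/mol for the barrier came out 0.2 kcal/mol too high. The step as a whole comes with a -1.7 kcal/mol reaction energy between the path's two minima. The barrier rests on a single starting conformer.

What separates the two carbons at the transition state? The computed structure shows C5-C11 of length 2.07 Å in the transition structure. The guess of 2.00 Å for C5-C11 turned out 0.07 Å too short. The other side of the step shows C5-C11 at 1.58 Å in the path's last minimum.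

A distance alone does not say how much bonding is present. The Wiberg bond orders were taken from GFN2-xTB. The saddle point has a bond order of 0.38 for C5-C11 in the transition structure, beside a bond order of 1.40 for C5-O6. In the enamine unit the calculation shows a bond order of 1.37 for C7-C11 and a bond order of 1.34 for N1-C7.

What about the proton? On the side of its new partner, the saddle point has O6-H8 of length 1.49 Å at the saddle point, and the product has O6-H8 at 1.02 Å at the path's end. The two bonds at H8 carry a bond order of 0.16 for O6-H8 at the saddle point and a bond order of 0.69 for H8-O8. The carboxyl group shows a bond order of 1.24 for O8-C10.

That leaves the length of H8-O8 itself. The reactant has an H8-O8 separation of 0.98 Å at the path's start, and the saddle point has H8-O8 measuring 1.03 Å in the transition state. The guess of 1.22 Å for H8-O8 lay 0.19 Å too long. The potential was fitted to ωB97M-V in def2-TZVPD. To agree with DFT on similar steps, the energy of the saddle point was lowered by three tenths of a kcal/mol.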